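`C1CO[B:1]([CH2:3][CH:5]=[CH2:9])O1.C1CC1[CH:2]=[O:7]`

You have two bonds to make, C9-C2 and B1-O7, and one to break, C3-B1, in this reaction: `C1CO[B:1]([CH2:3][CH:5]=[CH2:9])O1.C1CC1[CH:2]=[O:7]>>C1CO[B:1]([O:7][C@@H:2](C2CC2)[CH2:9][CH:5]=[CH2:3])O1`. As drawn, from left to right, this step is an allylboration of an aldehyde. What is the boron partner? It is `[CH2:9]=[CH:5][CH2:3][B:1]1OCCO1`: B1 sits in a five-membered ring with two oxygen atoms and two methylene carbons, and its third bond goes to C3, the methylene end of an allyl chain. Along that chain you meet C5, which bears one hydrogen, and then C9, a terminal methylene joined to C5 by the double bond. And the other partner? It is the aldehyde `[O:7]=[CH:2]C1CC1`, in which C2 bears one hydrogen and a cyclopropyl ring and is double-bonded to O7. Look at the chain and the carbonyl group: C5-C3 rises to a double bond, C9-C5 drops to a single bond, and O7-C2 drops to a single bond. What is new in the product, `[CH2:3]=[CH:5][CH2:9][C@@H:2]([O:7][B:1]1OCCO1)C1CC1`? C2 is a stereocentre bearing hydrogen, the cyclopropyl ring, O7 and C9, and B1 bears O7 in the place of C3. Geometries from B3LYP-D3(BJ)/def2-SVP; on them electronic energies in the gas phase, barriers from the separated molecules. The path computed for this step runs through the boat saddle point. The barrier of this step: 8.9 kcal/mol at B3LYP-D3(BJ)/def2-SVP; 14.8 kcal/mol at B3LYP-D3(BJ)/def2-TZVP; the move, +5.9 kcal/mol. Over 56 steps of the class, computed alike, that change has a median of +6.6 kcal/mol; its middle eight tenths run from +5.6 kcal/mol to +8.1 kcal/mol: this step lies inside that span. To estimate the barrier at B3LYP-D3(BJ)/def2-TZVP of a next step computed alike, take its barrier at B3LYP-D3(BJ)/def2-SVP, add the median of the class and keep 1.5 kcal/mol as allowance; eight of ten or more of the counted steps lay inside. Taken as it is, this step's barrier at B3LYP-D3(BJ)/def2-SVP misses the one at B3LYP-D3(BJ)/def2-TZVP by 5.9 kcal/mol; the sum with the median, 15.5 kcal/mol, is 0.7 kcal/mol off, within the allowance. This step is one of the 56 steps counted.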